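`COC(=O)C[C:3]#[N+:4][CH-:1]/[C:7](C)=[N:6]/C1CC1`

One thing differs between these two reactions, the group on C3: a (methoxycarbonyl)methyl group in one member, a 1,3-dioxolan-2-yl group in the other. You have the (methoxycarbonyl)methyl member as `COC(=O)C[C:3]#[N+:4][CH-:1]/[C:7](C)=[N:6]/C1CC1>>COC(=O)C[c:3]1[n:4][cH:1][c:7](C)[n:6]1C1CC1` and the 1,3-dioxolan-2-yl member as `C/[C:7]([CH-:1][N+:4]#[C:3]C1OCCO1)=[N:6]\C1CC1>>C[c:7]1[cH:1][n:4][c:3](C2OCCO2)[n:6]1C1CC1`.

Walk along either reactant with me. C3 is triple-bonded to N4, which bears the positive charge. N4 is bonded to C1, which bears the negative charge. C1 is bonded to C7, and C7 is double-bonded to N6, the nitrogen that carries the cyclopropyl ring. What has to happen? N6 has to bond to C3, and the new bond C3-N6 closes a ring. The product holds a five-membered ring. In that ring as you can draw it, C1-C7 rises to a double bond, C7-N6 drops to a single bond, and C3-N4 ends as a double bond.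

Where does the changed group sit? Directly on C3, an atom that gains a bond. That leaves you two questions. How far does swapping this group move the barrier? And what does the swap do at the transition state, to C3-N6 itself?

Let us get the ground rules straight: energies are given in electronic energy at ωB97M-V/def2-TZVP//B3LYP-D3(BJ)/def2-SVP in the gas phase and a barrier is counted from the reactant at its lowest located minimum, unless something else is named. Now the barrier: what does the change do, taken from one member to the other? Going from the 1,3-dioxolan-2-yl member to the (methoxycarbonyl)methyl member lowers the barrier in electronic energy above the reactant at its lowest located minimum at ωB97M-V/def2-TZVP//B3LYP-D3(BJ)/def2-SVP in the gas phase by 4.1 kcal/mol, from 4.7 kcal/mol to 0.6 kcal/mol.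

Turn next to the two transition states, and keep your eye on C3-N6, the bond whose carbon carries the changed group. Here by bond order is meant the Wiberg bond order in the IAO basis, at B3LYP-D3(BJ)/def2-SVP. How far has that bond come in each member? The share of its change in bond order that C3-N6 has made at the transition state of the 1,3-dioxolan-2-yl member, 11%, and that at the transition state of the (methoxycarbonyl)methyl member, 9%, are about the same. And where on the path does each saddle point stand? The transition state is early in both members.

Now follow the step to its end, the finished ring in each member. The reaction energy in electronic energy between the reactant and the product, each at its lowest located minimum at ωB97M-V/def2-TZVP//B3LYP-D3(BJ)/def2-SVP in the gas phase for the (methoxycarbonyl)methyl member, -66.5 kcal/mol, is lower than that for the 1,3-dioxolan-2-yl member, -65.3 kcal/mol.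

Finally, hold the opening pair of barriers against this one: the barrier in electronic energy above the reactant at its lowest located minimum at B3LYP-D3(BJ)/def2-SVP in the gas phase for the (methoxycarbonyl)methyl member, 1.1 kcal/mol, is lower than that for the 1,3-dioxolan-2-yl member, 4.4 kcal/mol.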